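The bonds to be made in `Cl[C:6]1=[CH:2]C[CH:3]=[CH:4]1.FC(F)[CH:9]=[O:5]>>FC(F)[C@H:9]1[C@H:2]2C[C@H:3]([CH:4]=[C:6]2Cl)[O:5]1` are C2-C9 and C3-O5. On the way, C2-C6, C4-C3 and C9-O5 each drop to a single bond, and C6-C4 rises to a double bond. The step drawn here, read from left to right, is a hetero-Diels-Alder reaction of a diene with a heterodienophile. In the five-membered ring, C2 and C3 are the ends of the diene, a methylene group links them, and chlorine is bonded to C6. C9 bears the difluoromethyl group and is double-bonded to O5. In the product, the C9-O5 unit bridges C2 and C3, and chlorine remains on C6. The saddle point and the minima on both sides were optimised at B3LYP-D3(BJ)/def2-SVP; every other level is a single point on those structures. At that saddle point the reacting atoms form a ring of six atoms, and the shape is exo with respect to the difluoromethyl group. How high is the barrier to this step, and by how much does the number differ from one level to another on the same structures? Here the level is B3LYP-D3(BJ)/def2-SVP in the gas phase, energies are told in electronic energy and a barrier is measured from the separated molecules, save where something else is named.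

Two of the other levels share a functional and differ in basis set. For the first of them, set against B3LYP-D3(BJ)/def2-SVP, M06-2X/6-31G(d)//B3LYP-D3(BJ)/def2-SVP raises the barrier, counted from the separated molecules, by 1.9 kcal/mol; both barriers are in electronic energy in the gas phase. For the second, set against B3LYP-D3(BJ)/def2-SVP, M06-2X/def2-TZVP//B3LYP-D3(BJ)/def2-SVP raises the barrier, counted from the separated molecules, by 6.2 kcal/mol; both barriers are in electronic energy in the gas phase. The next level has another functional on the basis set of the geometry's own level: set against B3LYP-D3(BJ)/def2-SVP, PBE0-D3(BJ)/def2-SVP//B3LYP-D3(BJ)/def2-SVP lowers the barrier, counted from the separated molecules, by 2.9 kcal/mol; both barriers are in electronic energy in the gas phase. The remaining level brings a further functional: set against B3LYP-D3(BJ)/def2-SVP, ωB97M-V/def2-TZVP//B3LYP-D3(BJ)/def2-SVP raises the barrier, counted from the separated molecules, by 5.7 kcal/mol; both barriers are in electronic energy in the gas phase. Now the barriers themselves: one set of structures, the saddle point and the minima on both sides as optimised at B3LYP-D3(BJ)/def2-SVP, gives a barrier in electronic energy above the separated molecules in the gas phase of 7.7 kcal/mol at B3LYP-D3(BJ)/def2-SVP, 9.6 kcal/mol at M06-2X/6-31G(d), 13.9 kcal/mol at M06-2X/def2-TZVP, 4.8 kcal/mol at PBE0-D3(BJ)/def2-SVP and 13.4 kcal/mol at ωB97M-V/def2-TZVP.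

What remains is the energy of the whole step, from the separate reactants to the bicyclic product. The geometry's own level assigns it a reaction energy of -18.1 kcal/mol in electronic energy between the separate, relaxed molecules of the two sides at B3LYP-D3(BJ)/def2-SVP in the gas phase. The single points begin with a reaction energy of -24.9 kcal/mol in electronic energy between the separate, relaxed molecules of the two sides at M06-2X/6-31G(d)//B3LYP-D3(BJ)/def2-SVP in the gas phase. Next stands a reaction energy of -18.3 kcal/mol in electronic energy between the separate, relaxed molecules of the two sides at M06-2X/def2-TZVP//B3LYP-D3(BJ)/def2-SVP in the gas phase. Then comes a reaction energy of -26.7 kcal/mol in electronic energy between the separate, relaxed molecules of the two sides at PBE0-D3(BJ)/def2-SVP//B3LYP-D3(BJ)/def2-SVP in the gas phase. The series closes with a reaction energy of -18.7 kcal/mol in electronic energy between the separate, relaxed molecules of the two sides at ωB97M-V/def2-TZVP//B3LYP-D3(BJ)/def2-SVP in the gas phase.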